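`CC(C)/[CH:6]=[S+:3]/[O-:4].CC/[CH:5]=[CH:8]/C>>CC[C@@H:5]1[C@@H:6](C(C)C)[S:3][O:4][C@H:8]1C`

`CC(C)/[CH:6]=[S+:3]/[O-:4].C/[CH:8]=[CH:5]/c1ccco1>>CC(C)[C@@H:6]1[S:3][O:4][C@H:8](C)[C@H:5]1c1ccco1`

Taken from left to right as drawn, the one reaction is a 1,3-dipolar cycloaddition of a sulfine (a thiocarbonyl oxide) to an alkene and so is the other.

Both reactions have the same sulfine on the left-hand side, `CC(C)/[CH:6]=[S+:3]/[O-:4]`: C6 carries an isopropyl group and a double bond to S3, and S3, with a formal positive charge, is bonded to O4, with a formal negative charge. The other molecule on the left is an alkene with a C5-C8 double bond and a methyl group on C8. In the ethyl member this alkene is `CC/[CH:5]=[CH:8]/C`; in the 2-furyl member it is `C/[CH:8]=[CH:5]/c1ccco1`. The right-hand side of each reaction is one molecule, `CC[C@@H:5]1[C@@H:6](C(C)C)[S:3][O:4][C@H:8]1C` for the ethyl member and `CC(C)[C@@H:6]1[S:3][O:4][C@H:8](C)[C@H:5]1c1ccco1` for the 2-furyl member, with a saturated five-membered ring of C5, C6, S3, O4 and C8 and no formal charges. Two bonds form in both members: C6-C5 joins the sulfine carbon to one alkene carbon, and O4-C8 joins the sulfine oxygen to the other. C6-S3 drops to a single bond, and C5-C8 drops to a single bond. The one group that is changed stands on C5: an ethyl group in the ethyl member, a 2-furyl group in the 2-furyl member. It is bonded directly to an atom whose bonds change, on the left-hand side an alkene carbon, on the right-hand side a ring carbon bonded to C6 and C8.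

Either member's reaction energy is a difference between the separate, relaxed molecules of the two sides: right-hand side less left-hand side; which member has the lower, that is the more negative, reaction energy is said only for differences above 1.0 kcal/mol; only the kind of energy changes; level and medium stay B3LYP-D3(BJ)/def2-SVP and the gas phase; the same structures, optimised at B3LYP-D3(BJ)/def2-SVP, are used for both kinds of energy, and the harmonic frequencies come from that level; each free energy is that of ideal gases at 1 atm and 298.15 K; a product that is one molecule has less free motion than the two reactants had, and only the free energy counts that loss of entropy. The ethyl member's reaction energy in electronic energy amounts to -44.0 kcal/mol, the 2-furyl member's to -42.0 kcal/mol; the difference comes to 2.0 kcal/mol, and the lower value belongs to the ethyl member. The ethyl member has a reaction energy of -25.9 kcal/mol in free energy, the 2-furyl member one of -23.8 kcal/mol: the ethyl member is lower in reaction energy by 2.1 kcal/mol. Subtracting the ethyl member's reaction energy from the 2-furyl member's gives the energy of a formal exchange: the 2-furyl member's reaction forwards, the ethyl member's backwards. On going from electronic energy to free energy the reaction energy of the ethyl member shifts by +18.1 kcal/mol, the one of the 2-furyl member by +18.2 kcal/mol; the difference between the two changes by 0.1 kcal/mol, from +2.0 kcal/mol to +2.1 kcal/mol. The count for this class covers 480 pairs built from 376 reactions: by size, reaction energies shift by 18.6 kcal/mol in the median and differences change by 0.5 kcal/mol; eight in ten differences change by no more than 1.0 kcal/mol; a lower member can be named in electronic energy in 374 pairs: in free energy the same member is lower in 337, the other in none, and the call is too close in 37; this pair is part of that count. If a further pair from the class is to be judged, no correction is applied: the difference in electronic energy is taken over in free energy, and eight times out of ten that misses by 1.0 kcal/mol or less; in 337 of the 374 ranked pairs the lower member stays the same; the 0.5 kcal/mol of a difference compares with 18.6 kcal/mol for a reaction energy on its own: at least double; the 1.0 kcal/mol reflects how the differences scatter, not how accurate the harmonic treatment is. This pair: a change of 0.1 kcal/mol in the difference, within the 1.0 kcal/mol that covers eight pairs in ten; the ranking is the same both times: the ethyl member lies lower in electronic energy and in free energy.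

How often such an estimate holds was counted on some computed cases of the class; for further cases it may hold less often.

A basis as small as def2-SVP describes oxidised sulfur poorly. The electronic reaction energies are better taken from ωB97M-V/def2-TZVP, which on the same geometries gives -36.3 kcal/mol for the ethyl member and -35.6 kcal/mol for the 2-furyl member. By those values the two reaction energies are too close to rank. In free energy, by the same corrections as above, they become -18.2 kcal/mol for the ethyl member and -17.4 kcal/mol for the 2-furyl member, so there the two reaction energies are too close to rank.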